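A forecaster working blind sees the drawn structures and the bonds that change, while every energy, length and charge of the calculation stays hidden. The reaction as drawn is `CCC(=O)[N-:4][N+:1](C)=[CH2:2].FC(F)(F)[C:5]#[CH:6]>>CCC(=O)[N:4]1[N:1](C)[CH2:2][C:5](C(F)(F)F)=[CH:6]1`. The step drawn here, read from left to right, is a 1,3-dipolar cycloaddition of an azomethine imine to an alkyne. Partner A is `[CH2:2]=[N+:1](C)[N-:4]C(=O)CC`, which bears N1, C2 and N4, and partner B is `[CH:6]#[C:5]C(F)(F)F`, which bears C5 and C6.

The drawing gives the starting point. N1 bears a methyl group, is double-bonded to C2 and carries the formal positive charge. Its neighbour N4 carries the formal negative charge and a carbonyl group with an ethyl chain. In the other molecule, C5 bears the trifluoromethyl group and is triply bonded to the terminal carbon C6. Two bonds form, C2-C5 and N4-C6, and the product holds a five-membered ring. In that ring C2-N1 is a single bond and C5-C6 a double bond.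

The forecaster reasoned that C2 was the electrophilic end of the dipole and that N4 was the nucleophilic end. It expected the trifluoromethyl group to draw density out of the alkyne, and it expected the larger lobe of the unoccupied orbital to lie on C6. The forecaster concluded that N4-C6 would be the more advanced bond because that contact should carry most of the charge transfer. C2-C5 was expected to trail because C2 should be the less nucleophilic end and because the trifluoromethyl group on C5 should push the approaching methylene away. The forecaster reasoned that azomethine imines are fairly reactive dipoles and that the trifluoromethyl group activates the alkyne. It expected the amide group on N4 to temper the dipole somewhat, and it expected the count from the pre-reactive complex to add to the barrier. The forecaster concluded that the transition state would be central because one bond should already be well developed. The forecaster guessed a length for each forming bond and a value for the barrier.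

The calculation locates a saddle point with a single imaginary frequency of 311i cm-1. In that mode, C2-C5 makes up 71% of the stretching of the two forming bonds in the imaginary mode, and N4-C6 makes up 29% of the stretching of the two forming bonds in the imaginary mode. The optimised structure has C2-C5 at 2.27 Å at the transition state. The forecast of 2.35 Å for C2-C5 came out 0.08 Å too long, which counts as a hit. For the other forming bond, the structure shows N4-C6 at 2.33 Å. The forecast of 2.15 Å for N4-C6 came out 0.18 Å too short. The finished ring has C2-C5 at 1.51 Å at the product end of the path and N4-C6 at 1.39 Å.

Bond orders tell how far each change has gone. Charges are IAO charges and bond orders are Wiberg bond orders in the IAO basis, at B3LYP-D3(BJ)/def2-SVP. The forming bonds show a bond order of 0.27 for C2-C5 at the transition state and a bond order of 0.24 for N4-C6. The forecast that N4-C6 would be the more advanced bond does not hold: by length and by bond order, C2-C5 is slightly ahead. For the multiple bonds of the partners, the structure has a bond order of 1.44 for C2-N1 and a bond order of 2.55 for C5-C6. On average the two forming bonds stand at 24% of their change in bond order. The blind forecast that the transition state would be central does not hold: the saddle point is early.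

Between the molecules, partner A has given up 0.12 e of charge at the transition state, and partner B has taken up 0.12 e of charge at the transition state. Two pairings of frontier orbitals are open here. The gap from the HOMO of partner B to the LUMO of partner A at B3LYP-D3(BJ)/def2-SVP, 7.4 eV, is larger than the gap from the HOMO of partner A to the LUMO of partner B at B3LYP-D3(BJ)/def2-SVP, 5.9 eV.

Now the energies. For these, unless something else is named, barriers are counted from the complex of the two partners and given in electronic energy, in the gas phase, at ωB97M-V/def2-TZVP//B3LYP-D3(BJ)/def2-SVP. Deformation costs 11.0 kcal/mol of electronic energy to distort partner A into its transition-state shape at B3LYP-D3(BJ)/def2-SVP in the gas phase. Its counterpart requires 8.3 kcal/mol of electronic energy to distort partner B into its transition-state shape at B3LYP-D3(BJ)/def2-SVP in the gas phase. Against this stands an electronic interaction energy of -17.9 kcal/mol between the two distorted partners at the transition state at B3LYP-D3(BJ)/def2-SVP in the gas phase. Over the whole step the calculation gives a -63.8 kcal/mol reaction energy in electronic energy between the minima at the two ends of the path at ωB97M-V/def2-TZVP//B3LYP-D3(BJ)/def2-SVP in the gas phase. The climb to the saddle point comes out as a 10.7 kcal/mol barrier in electronic energy above the complex of the two partners at ωB97M-V/def2-TZVP//B3LYP-D3(BJ)/def2-SVP in the gas phase. The blind forecast of 13.0 kcal/mol for the barrier in electronic energy above the complex of the two partners at ωB97M-V/def2-TZVP//B3LYP-D3(BJ)/def2-SVP in the gas phase came out 2.3 kcal/mol too high.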